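Good morning, and eyes on the board. Start with the pair on the left, `NC(O)[N:2]=[C:3]=O` and `C[CH3:9]`: these two molecules go into the first reaction. The pair beside it, `C[CH2:8][NH:11]O` and `N=[C:12]=[O:7]`, goes into the second reaction.

What do you have in front of you? In the first pair, one molecule is an isocyanate. Its carbon C3 carries two double bonds, one to the nitrogen N2 and one to an oxygen, and N2 in turn is tied to a carbon that bears an amino group, a hydroxyl group and one hydrogen. The other molecule is ethane: two carbons, each with three hydrogens, and the notation names one of those carbons C9; call one of its hydrogens H9. Keep a running count of the bonds to hydrogen, and you find four in the isocyanate, two of them on the amino group, and six in ethane.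

In the second pair, one molecule is ethylhydroxylamine. Its ethyl group is tied through the methylene carbon C8 to the nitrogen N11, and N11 also carries one hydrogen and a hydroxyl group. Its partner is isocyanic acid, three heavy atoms in a row: a nitrogen with one hydrogen, the carbon C12, and the oxygen O7, with a double bond on either side of C12. The same running count gives seven bonds to hydrogen in ethylhydroxylamine and one in isocyanic acid.

Now walk across the arrow. The first reaction, drawn in full, is `NC(O)[N:2]=[C:3]=O.C[CH3:9]>>C[CH2:9][C:3](=O)[NH:2]C(N)O`. Two bonds form and one breaks. In ethane C9-H9 breaks. H9 moves over to the nitrogen of the isocyanate, where N2-H9 forms. The carbon that has parted with its hydrogen goes to the isocyanate carbon, and C9-C3 forms. N2-C3 drops to a single bond, and the double bond from C3 to its oxygen stands on both sides of the arrow. What is new at the end? An amide: C3 carries an ethyl group, its oxygen and N2, and N2 carries the former H9 and the carbon with the amino and hydroxyl groups, which comes through the reaction as drawn at the start. Two molecules have become one.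

The second reaction, drawn in full, is `C[CH2:8][NH:11]O.N=[C:12]=[O:7]>>[H]/N=[C:12](/[O:7][CH2:8]C)[NH:11]O`. Here too two bonds form and one breaks. C8-N11 breaks, and the ethyl group parts from the hydroxylamine nitrogen. C8-O7 forms, and the same ethyl group is now bonded to the oxygen of isocyanic acid. N11-C12 forms, which ties the nitrogen that has lost its ethyl group to the carbon of isocyanic acid. C12-O7 drops to a single bond, and the double bond from C12 to its other nitrogen stands on both sides of the arrow. At the end C12 carries three neighbours: that nitrogen with its hydrogen, O7 with the ethyl group, and N11 with its hydrogen and its hydroxyl group. Every hydrogen in the drawing stays on the atom where it began. Here as well two molecules have become one.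

Lay the two drawings side by side. Each has a carbon between two double bonds, one to nitrogen and one to oxygen, and in each that carbon takes on a new neighbour. Each breaks one single bond and turns one of the two double bonds at that carbon into a single bond. At the transition state of the first reaction, the reacting atoms form a ring of four atoms: C9, C3, N2 and H9. The second reaction's transition state also has a ring of four atoms: N11, C12, O7 and C8. The drawings part in what travels. In the first reaction a single hydrogen moves, from carbon to nitrogen; in the second reaction a whole ethyl group moves, from nitrogen to oxygen. The bond that breaks joins carbon to hydrogen in the first reaction and carbon to nitrogen in the second reaction. The double bond that gives way is the carbon-nitrogen one in the first reaction and the carbon-oxygen one in the second reaction. The new bonds are of different sorts as well: carbon to carbon and nitrogen to hydrogen in the first reaction, carbon to oxygen and nitrogen to carbon in the second reaction.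

Hold the two lists of changing bonds next to each other: in the first reaction a hydrogen is among the atoms whose bonds form or break, in the second reaction none is; both start from two molecules and end as one; the two are paired because their electronic barriers lie within 5.0 kcal/mol, their heavy atoms within three, they share no molecule and are not of one class.

Each barrier is counted from the separated molecules; all stand at ωB97M-V/def2-TZVP on geometries from B3LYP-D3(BJ)/def2-SVP in the gas phase. Zero-point and thermal terms come from a frequency calculation at B3LYP-D3(BJ)/def2-SVP, at 298.15 K.

The first reaction's barrier in kcal/mol: electronic energy 67.0; with zero-point energy 64.9; enthalpy 64.2; free energy (harmonic, 1 atm) 75.7; free energy (low modes after Grimme, 1 M) 74.0.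

The barrier of the second reaction, kind by kind, in kcal/mol: 69.4 (electronic energy), 70.5 (with zero-point energy), 69.7 (enthalpy), 81.3 (free energy, harmonic, 1 atm), 80.0 (free energy, low modes after Grimme, 1 M).

Count the molecules in each drawing once more: two on the left of the arrow, one on the right. From 1 atm to 1 M both free-energy barriers fall by 1.9 kcal/mol at 298.15 K (RT ln 24.46): in each reaction two molecules become one saddle point. What is left of the last step once the standard state is set aside, +0.2 in the first reaction and +0.6 kcal/mol in the second, is the low modes' treatment after Grimme.

The second reaction's barrier is the higher in both: by 2.4 kcal/mol in electronic energy and by 6.0 kcal/mol in free energy (low modes after Grimme, 1 M), a gap wider by 3.6 kcal/mol. Step by step, the first reaction's barrier less the second's changes by -3.2 with zero-point energy, by +0.1 on the way to enthalpy, by -0.1 on the way to free energy and by -0.4 kcal/mol in the last step: together -3.6 kcal/mol, from -2.4 kcal/mol in electronic energy to -6.0 kcal/mol in free energy (low modes after Grimme, 1 M); a plus raises the first reaction's barrier against the second's. Of the four steps zero-point energy moves the gap most; among pairs of this kind (a hydrogen at the changing bonds in one reaction alone; both from two molecules to one) drawn as this one is, computed alike, in which one step leads at all, it is that step in 57 of every 100. With zero-point energy the first reaction's barrier changes by -2.1 and the second reaction's by +1.1 kcal/mol: the lower step, by 3.2 kcal/mol, is the first reaction's.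

Go back to ethane on the board: C9-H9 joins the named hydrogen to the carbon that ends up bonded to C3. The first reaction has ten modes above 2,500 cm-1 in the two separate molecules and nine at the saddle point; the second has eight and eight; in both the first count equals the number of bonds to hydrogen atoms; in the first reaction one bond to hydrogen breaks, C9-H9, and one such mode is missing at the saddle point; in the second reaction none breaks and none is missing. Take the bonds to hydrogen on the board, then everything else: the first reaction's zero-point step has -4.6 from the modes above 2,500 cm-1 and +2.5 kcal/mol from all other modes together, the second's +0.2 and +0.9 kcal/mol: the part of the modes above 2,500 cm-1 is the lower in the first reaction, by 4.8 kcal/mol. In this pair, as in 67 of 100 of its kind, the lower zero-point step is that of the reaction with a hydrogen among the atoms whose bonds form or break; here every pair of the kind is counted, whichever step leads, and only the two zero-point steps are compared.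

The modes above 2,500 cm-1 are the stretches of the bonds to hydrogen; in the first reaction the hydrogen whose bond breaks has no such stretch at the saddle point, and that stretch's zero-point energy comes off the barrier; of the 4.8 kcal/mol that the modes above 2,500 cm-1 put between the two zero-point steps, all other modes together take back 1.6 kcal/mol.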